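The bonds at stake are read off the drawn reaction, `Br/[CH:2]=[CH:3]/[CH:5]=[CH2:7].C[C:6]#[C:8]C#N>>C[C:6]1=[C:8](C#N)[C@H:2](Br)[CH:3]=[CH:5][CH2:7]1`. Two bonds form, C7-C6 and C2-C8, and they join the four-carbon chain that carries bromine on C2 to the two carbons of the alkyne. As drawn, no pair of bonded atoms comes apart. The other changes take place within the existing skeletons: C7-C5 drops to a single bond, C3-C2 drops to a single bond, and C5-C3 rises to a double bond. The triple bond C6-C8 ends as a double bond inside the new ring. C6 keeps its methyl group, C8 keeps its cyano group, and C2, which carries the bromine, is a stereocentre in the drawn product. Counting around C2, C3, C5, C7, C6 and C8 gives a ring of six atoms. As drawn, from left to right, this step is a Diels-Alder reaction with an alkyne as the dienophile.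

Two questions are open. How high does the saddle point between these structures lie? And what number does that one saddle point take when the same geometries are carried to other levels of theory? Unless the sentence names something else, read every energy as electronic energy at ωB97M-V/def2-TZVP on geometries from B3LYP-D3(BJ)/def2-SVP in the gas phase and every barrier as measured from the separated molecules. The calculation arrives at a barrier of 24.2 kcal/mol above the separated molecules, in electronic energy at ωB97M-V/def2-TZVP//B3LYP-D3(BJ)/def2-SVP in the gas phase for this step. That figure is one of several numbers for the same saddle point, each correct for what it states. Side by side, on the geometries optimised at B3LYP-D3(BJ)/def2-SVP, the saddle point's and those of the minima on both sides, the barrier in electronic energy above the separated molecules in the gas phase comes to 17.4 kcal/mol at B3LYP-D3(BJ)/def2-SVP, 26.3 kcal/mol at B3LYP/6-31G(d), 20.1 kcal/mol at B3LYP-D3(BJ)/def2-TZVP and 24.2 kcal/mol at ωB97M-V/def2-TZVP. Two of these values can also be read as shifts from the level of the geometries. In one case, going from B3LYP-D3(BJ)/def2-SVP to B3LYP/6-31G(d)//B3LYP-D3(BJ)/def2-SVP, in electronic energy in the gas phase, raises the barrier, counted from the separated molecules, by 8.9 kcal/mol. In the other, going from B3LYP-D3(BJ)/def2-SVP to B3LYP-D3(BJ)/def2-TZVP//B3LYP-D3(BJ)/def2-SVP, in electronic energy in the gas phase, raises the barrier, counted from the separated molecules, by 2.7 kcal/mol.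

What remains is where the step leads. The path ends with a reaction energy that comes to -61.8 kcal/mol between the minima at the two ends of the path, in electronic energy at B3LYP-D3(BJ)/def2-SVP in the gas phase. The step comes out with a reaction energy that comes to -62.9 kcal/mol between the minima at the two ends of the path, in electronic energy at ωB97M-V/def2-TZVP//B3LYP-D3(BJ)/def2-SVP in the gas phase.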